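`C[Si](C)(C)[C@:8]12[CH:11]=[CH:5][C@H:9]([O:7][C:6]1=O)[CH:1]=[C:4]2C(F)F`

C8, a bridgehead of the bicyclic reactant, carries a trimethylsilyl group and is bonded to the carbonyl carbon C6. C4, the ring neighbour of C8, carries a difluoromethyl group and is drawn with a double bond to C1. A second double bond joins C11 to C5. The other bridgehead, C9, is bonded to the ring oxygen O7, and O7 closes the bridge back to C6.

The step as drawn is `C[Si](C)(C)[C@:8]12[CH:11]=[CH:5][C@H:9]([O:7][C:6]1=O)[CH:1]=[C:4]2C(F)F>>C[Si](C)(C)[c:8]1[cH:11][cH:5][cH:9][cH:1][c:4]1C(F)F.O=[C:6]=[O:7]`. The step drawn here, read from left to right, is a retro-Diels-Alder loss of carbon dioxide from the bicyclic adduct of a 2-pyrone and an alkyne.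

Two bonds break, C8-C6 and C9-O7. The bridge of C6 and O7 leaves as carbon dioxide, `O=C=O`, and the six carbons C8, C11, C5, C9, C1 and C4 end up in the benzene ring of `C[Si](C)(C)c1ccccc1C(F)F`.

The forecaster reasoned that gaining the benzene ring would make the step strongly exothermic and that the transition state should come early. The forecaster argued that the silyl group should weaken C8-C6. It reasoned that breaking C9-O7 would separate charge unless C8-C6 had begun to release electron density. It judged that the difluoromethyl group on C4 would leave the carbon-oxygen side less inclined to lead. C8-C6 was therefore expected to change before C9-O7. A single smooth stage through one transition state was expected, with no hidden intermediate. The forecaster assumed that the two substituents would not raise the barrier much.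

What follows is electronic energy at B3LYP-D3(BJ)/def2-SVP in the gas phase wherever nothing else is named, with each barrier counted from the minimum at the reactant end of the path. Bond orders are Wiberg bond orders in the IAO basis and charges are IAO charges.

For the two bonds C8-C6 and C9-O7, 26% into the stretch of the path in which the bonds change, the electronic energy at B3LYP-D3(BJ)/def2-SVP in the gas phase stands at 12.7 kcal/mol above the minimum at the reactant end of the path; C8-C6 is 1.70 Å long (bond order 0.73), C9-O7 is 1.84 Å long (0.57).

Where does the transition state lie? The transition state lies at 34% of the stretch of the path in which the bonds change. The blind forecast that the transition state would be early holds: the two breaking bonds have made 38% of their change in bond order at the transition state, on average: by that measure (under 40% early, over 60% late) it is early; where it lies on the way, in per cent of the stretch, is another measure.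

How high is this transition state? The calculation assigns it a barrier of 18.6 kcal/mol in electronic energy above the minimum at the reactant end of the path at ωB97M-V/def2-TZVP//B3LYP-D3(BJ)/def2-SVP in the gas phase. The path's own profile has a barrier of 13.6 kcal/mol in electronic energy above the minimum at the reactant end of the path at B3LYP-D3(BJ)/def2-SVP in the gas phase. The blind forecast of 27.0 kcal/mol for the barrier in electronic energy above the minimum at the reactant end of the path at B3LYP-D3(BJ)/def2-SVP in the gas phase was 13.4 kcal/mol too high.

Do C8-C6 and C9-O7 change together or one after the other? The blind forecast that C8-C6 would change before C9-O7 along the path does not hold: along the path C9-O7 changes before C8-C6. C9-O7 is half changed at 35% of the stretch of the path in which the bonds change; C8-C6 is half changed at 50% of that stretch. As for the shape of the path, the blind forecast that the path would run in one stage holds: along the path the bonds change in one stage.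

Once more the eye goes to C8-C6 and C9-O7: 51% into the stretch of the path in which the bonds change, the electronic energy at B3LYP-D3(BJ)/def2-SVP in the gas phase stands at 9.0 kcal/mol above the minimum at the reactant end of the path; C8-C6 is 1.91 Å long (bond order 0.44), C9-O7 is 2.06 Å long (0.23). The point at 51% of that stretch is not the path's end: its energy stands 62.7 kcal/mol above the minimum at the product end of the path. The step has a -53.7 kcal/mol reaction energy in electronic energy between the minima at the two ends of the path at B3LYP-D3(BJ)/def2-SVP in the gas phase.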